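Which bonds change in the step `N#C/[CH:3]=[CH:4]/Cl.FC(F)(F)[C:6](=[O:1])[O:2][OH:7]>>N#C[C@@H:3]1[C@@H:4](Cl)[O:7]1.FC(F)(F)[C:6]([OH:1])=[O:2]`, and what barrier does it have? Three bonds have to be made, C3-O7, C4-O7 and H7-O1, and two have to be broken, O7-H7 and O7-O2. The step drawn here, read from left to right, is an epoxidation of an alkene by a peracid (the Prilezhaev reaction).

The alkene has its double bond between C3 and C4. Each of these two carbons carries one hydrogen and one further group: C3 bears the cyano group and C4 bears a chlorine atom, and the two groups are drawn trans across the double bond. The peracid is trifluoroperacetic acid. Its carbon C6 bears the trifluoromethyl group, the doubly bonded oxygen O1 and the oxygen O2. O2 is linked to O7 through the peroxide bond, and O7 carries the hydrogen H7.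

O7 is the oxygen that passes to the alkene, where it bonds to both C3 and C4. It gives up H7, and H7 goes to O1 of the same molecule. In the remaining acid fragment, C6-O1 drops to a single bond and O2-C6 rises to a double bond. On the alkene side, C3-C4 drops to a single bond. No bond to the cyano group, the chlorine atom or the trifluoromethyl group stands among those that change.

New in the products are a three-membered ring of C3, C4 and O7, with the cyano group on C3 and chlorine on C4 drawn trans, and trifluoroacetic acid, with the former H7 on O1 and O2 as its carbonyl oxygen.

Both barriers are electronic energies in the gas phase, counted from the separated molecules, on geometries from B3LYP-D3(BJ)/def2-SVP. 33.5 kcal/mol at M06-2X/def2-TZVP, 29.1 kcal/mol at ωB97M-V/def2-TZVP: this step's barrier moves by -4.4 kcal/mol between the two. In its class, 176 steps computed alike, the same change comes to -3.9 kcal/mol in the median and to between -4.4 kcal/mol and -3.1 kcal/mol in eight of ten: this step lies at the lower edge of that span. The barrier at M06-2X/def2-TZVP with the class's median added came within 0.8 kcal/mol of the barrier at ωB97M-V/def2-TZVP in eight of ten or more of these steps: allow for as much on a next step of the class. This step's own sum, 29.6 kcal/mol, misses its barrier at ωB97M-V/def2-TZVP by 0.5 kcal/mol: within the allowance; with nothing added the two barriers lie 4.4 kcal/mol apart; this step is itself among the 176 steps counted.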